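`C[C:5](=O)[O:7]/[CH:2]=[N:9]/c1cccc(C(F)(F)F)c1`

The bonds to be made and broken, N9-C5 and O7-C5, are read from the labelled reaction `C[C:5](=O)[O:7]/[CH:2]=[N:9]/c1cccc(C(F)(F)F)c1>>C[C:5](=O)[N:9](c1cccc(C(F)(F)F)c1)[CH:2]=[O:7]`. The step drawn here, read from left to right, is a Mumm rearrangement. On the left stands a single neutral molecule in which an acetyl group is joined through O7 to the carbon C2. C5 is the carbonyl carbon of that acetyl group, and it bears a methyl group and a doubly bonded oxygen atom besides its bond to O7. C2 carries one hydrogen atom, and a double bond joins it to N9. N9 bears a phenyl ring with a trifluoromethyl group at the meta position, and the drawing places this ring and O7 on opposite sides of the C2-N9 double bond. On the right stands a single neutral molecule as well, an imide and an isomer of the reactant. Its nitrogen N9 holds two carbonyl groups, an acetyl group through C5 and a formyl group through C2, along with the aryl ring. The new bond is N9-C5, between the acetyl carbon and the nitrogen. O7-C5 is lost. C2-O7 rises to a double bond, which makes O7 the formyl oxygen on the right. C2-N9 drops to a single bond. O7 and N9 are both bonded to C2 on each side of the arrow, and C5 is the atom that changes partner between them. Geometries, harmonic frequencies and energies are all computed at B3LYP-D3(BJ)/def2-SVP in the gas phase; in this class one molecule becomes another; both reaction energies are differences between the reactant and the product, each at its lowest located minimum, product side less reactant side. The electronic reaction energy of this step, -12.8 kcal/mol, becomes -12.5 kcal/mol with zero-point energy: the correction amounts to +0.3 kcal/mol. Every vibration keeps some energy even at absolute zero, its zero-point energy; no molecule is gained or lost here, so the correction reflects stiffer or softer vibrations, not more or fewer of them. For the 14,077 computed steps of whatever class in which one molecule becomes another, the largest with 26 non-hydrogen atoms, the corrections have their median at 0.0 kcal/mol; -0.9 kcal/mol to +1.8 kcal/mol holds four in five; so a step of no known class is estimated by its electronic reaction energy unchanged, with 1.8 kcal/mol as the margin. Within the class, over 147 counted steps, the correction has its median at +0.9 kcal/mol; +0.4 kcal/mol to +1.1 kcal/mol holds four of five; this step lies under that range. The finer rule puts the reaction energy with zero-point energy of a further step of the class at its electronic reaction energy plus 0.9 kcal/mol, margin 0.5 kcal/mol, that range's farthest reach from its median; what the margin covers is the correction's spread, not the error of a reaction energy. On this step the coarser rule adds nothing: -12.8 kcal/mol against -12.5 kcal/mol computed, 0.3 kcal/mol apart, inside the coarser rule's margin of 1.8 kcal/mol. With the class's median instead, -12.8 kcal/mol plus 0.9 kcal/mol makes -11.9 kcal/mol, 0.6 kcal/mol away from the computed -12.5 kcal/mol, outside the class's margin of 0.5 kcal/mol; the nearer estimate is the coarser one.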